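The forecaster saw the drawn structures of this step and the bonds that change in it, and it saw no number of the calculation. The step as drawn is `[C@@H](C)(NC(=O)[C@H](CCC(O)=O)N)C(N/[CH:4]=[C:3](/[O:1][CH2:5][CH:9]=[CH2:6])C(F)(F)F)=O>>FC([C:3](=[O:1])[C@H:4](NC([C@@H](NC(=O)[C@@H](N)CCC(=O)O)C)=O)[CH2:6][CH:9]=[CH2:5])(F)F`. The change drawn is a Claisen rearrangement of an allyl enol ether. In the reactant, O1 is bonded to C3 and to C5 of an allyl unit, whose atoms run C5, C9, C6 with a double bond between C9 and C6. C3 carries the trifluoromethyl group and is double-bonded to C4, and C4 carries the amide nitrogen of a peptide chain. As drawn, the bond C6-C4 forms and the bond C5-O1 breaks. In the product, C3 is the carbonyl carbon of a trifluoromethyl ketone: O1-C3 becomes a double bond and C3-C4 turns into a single bond. The allyl unit is bonded through C6 to C4, C9-C5 becomes double, and C6-C9 becomes a single bond.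

From these structures the forecaster reasoned that the trifluoromethyl group on C3 would make O1 a better leaving partner. It reasoned that the amide nitrogen on C4 should act as a donor and, mistakenly, that this should help C4 attack C6; such donation adds nucleophilic character to the far carbon, C3, rather than to C4. The forecaster thought that amide delocalization would weaken this donation, so the effect should be moderate. The forecaster concluded that the two groups together should lower the barrier of the parent rearrangement. It expected bond breaking to run ahead of bond making at the transition state. The forecaster judged that the substituents should make this transition state slightly more dissociative than the parent's. It expected the ether bond C5-O1 to be stretched while the new bond C6-C4 should remain long.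

OrbMol v2 (a neural network potential) yielded geometries and energies. Gas-phase electronic energy is meant, counted from the starting minimum. For the overall change from enol ether to ketone, the calculation yields a reaction energy of -18.9 kcal/mol from one end of the path to the other. This step has a barrier that comes to 25.1 kcal/mol. The blind guess of 25.0 kcal/mol for the barrier was 0.1 kcal/mol too low. The barrier comes from one starting conformer.

The Wiberg bond orders are those of GFN2-xTB. The two bonds that form and break show a C6-C4 bond order of 0.30 at the saddle point and a C5-O1 bond order of 0.41. Around C3 the optimised structure shows a C3-C4 bond order of 1.39 and an O1-C3 bond order of 1.41. Within the allyl unit it has a C9-C5 bond order of 1.39 and a C6-C9 bond order of 1.54.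

Now the lengths. The new carbon-carbon bond appears as C6-C4 measuring 1.54 Å at the product end of the path, against C6-C4 measuring 2.22 Å at the saddle point. The guess of 2.30 Å for C6-C4 proved 0.08 Å too long. The ether bond appears as C5-O1 measuring 1.44 Å at the path's reactant end, against C5-O1 measuring 1.93 Å in the transition state. The forecast of 2.00 Å for C5-O1 lay 0.07 Å too long. The potential was fitted to ωB97M-V/def2-TZVPD. The energy of the saddle point was lowered by three tenths of a kcal/mol, a shift fitted to DFT on steps of this kind.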